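Which groups sit on the reacting atoms? The reaction as drawn is `Fc1ccc([NH2+:6][BH3-:4])cc1.[CH2:8]=[O:7]>>Fc1ccc([NH:6][BH2:4])cc1.[CH3:8][OH:7]`. On the left, N6 bears an aryl ring with a fluorine para to it, two hydrogens, H6 among them, and a positive formal charge. B4 bears three hydrogens, H4 among them, and a negative formal charge. The second molecule on the left is formaldehyde, whose C8 carries two hydrogens and is doubly bonded to O7.

As drawn, from left to right, this step is a transfer of two hydrogens from an amine borane to a carbonyl group.

What does each molecule become? The amine borane gives up H4 and H6 and becomes an aminoborane, in which N6 has one hydrogen and B4 has two. Formaldehyde takes up both and becomes methanol, with three hydrogens on C8 and a hydroxy group at O7.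

Which bonds are new, and which are gone? Two bonds stand only on the product side: H4-C8 and H6-O7. Two stand only on the reactant side: H6-N6 and B4-H4. C8-O7 drops to a single bond.

What becomes of the formal charges? The positive charge on N6 and the negative charge on B4 stand on the left alone, and every atom on the right is drawn uncharged.

The geometries, the harmonic frequencies and the energies all come from one level, B3LYP-D3(BJ)/def2-SVP in the gas phase; in this class two molecules become two others; for both reaction energies the reactant side's energy is taken off the product side's: a difference between the separate, relaxed molecules of the two sides; free energies are for ideal gases at 298.15 K, each species at 1 atm. This step's reaction energy is -30.9 kcal/mol in electronic energy and -28.4 kcal/mol in free energy: a correction of +2.5 kcal/mol. By itself the entropy term is +0.5 kcal/mol: no molecule is gained or lost, so little free motion is traded for vibration or back; the remaining +2.0 kcal/mol of the correction comes from zero-point energy and thermal enthalpy. Over 2,071 computed steps of every class in which two molecules become two others (up to 23 non-hydrogen atoms), the corrections have their median at +1.9 kcal/mol; +0.1 kcal/mol to +3.7 kcal/mol holds four in five; for a step whose class is not counted, that gives: electronic reaction energy plus 1.9 kcal/mol, margin 1.8 kcal/mol. A step run backwards has the opposite correction, though, so that estimate holds only for steps like those counted. In this one class 296 steps are counted: median correction +2.2 kcal/mol, four fifths of them between +1.1 kcal/mol and +2.9 kcal/mol; this step's own correction lies inside that range. To estimate the reaction energy in free energy of a further step of this class, add 2.2 kcal/mol to its electronic reaction energy and allow 1.1 kcal/mol (how far that range reaches from its median); the margins told here describe the correction's spread, not the reaction energy's accuracy. This step by the coarser rule: -29.0 kcal/mol, against -28.4 kcal/mol from the calculation, a gap of 0.6 kcal/mol, inside that rule's margin of 1.8 kcal/mol. The class's rule yields -30.9 kcal/mol plus 2.2 kcal/mol, that is -28.7 kcal/mol, and leaves 0.3 kcal/mol to the computed -28.4 kcal/mol: inside the class's margin of 1.1 kcal/mol; the nearer estimate is the class's.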